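Exam question: follow the reaction `Fc1cc(F)cc([N+:9]([CH-:6][CH:7]=[CH2:2])=[CH2:3])c1>>Fc1cc(F)cc([N:9]2[CH:6]=[CH:7][CH2:2][CH2:3]2)c1` along its path, and say where its transition state lies and how high it stands.

The one bond to be made is C3-C2, and none has to be broken as drawn. In the same step, N9-C3 drops to a single bond, C7-C2 drops to a single bond and C6-C7 rises to a double bond. On the left of the arrow, N9 carries the formal positive charge and C6 the formal negative charge. C3 is a methylene end doubly bonded to N9, and C2 is the methylene end of the vinyl group on C6. On the right of the arrow both formal charges are gone. The product holds a new ring of five members. It runs from N9 through C6, C7 and C2 to C3 and back to N9. C6 and C7 each keep one hydrogen, and C2 and C3 each keep two. The difluorophenyl group stands on N9 on both sides of the arrow.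

As drawn, from left to right, this step is a 1,5-electrocyclisation of a C-vinyl azomethine ylide.

For the energies, unless something else is named, an energy here is an electronic energy at B3LYP-D3(BJ)/def2-SVP in the gas phase, and a barrier is counted from the minimum at the reactant end of the path. For the bonds, by bond order is meant the Wiberg bond order in the IAO basis.

The atoms to look at are C3 and C2, the two methylene ends. At 1% of the stretch of the path in which the bonds change the electronic energy at B3LYP-D3(BJ)/def2-SVP in the gas phase is 4.3 kcal/mol above the minimum at the reactant end of the path, with C3-C2 at 2.84 Å (bond order 0.23).

Where does the transition state lie? The transition state comes at 33% of the stretch of the path in which the bonds change. How high does it stand? The climb comes out as an 8.1 kcal/mol barrier in electronic energy above the minimum at the reactant end of the path at B3LYP-D3(BJ)/def2-SVP in the gas phase. Beside it stands a 7.5 kcal/mol barrier in electronic energy above the minimum at the reactant end of the path at ωB97M-V/def2-TZVP//B3LYP-D3(BJ)/def2-SVP in the gas phase. What separates C3 from C2 at that saddle point? At 33% of the stretch of the path in which the bonds change the electronic energy at B3LYP-D3(BJ)/def2-SVP in the gas phase is 8.1 kcal/mol above the minimum at the reactant end of the path, with C3-C2 at 2.51 Å (bond order 0.43). How far has the bond change come there? Judged by how far the bond change has come at the transition state, 30% (under 40% early, over 60% late), the transition state is early; the per cent of the stretch says where it lies on the way, which is another measure. Along the path the bonds change in one stage.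

Now take the new bond again: at which point of the stretch does C3-C2 stand midway through its change? C3-C2 reaches half of its change at 48% of the stretch of the path in which the bonds change.

Look once more at C3 and C2. At 97% of the stretch of the path in which the bonds change the electronic energy at B3LYP-D3(BJ)/def2-SVP in the gas phase is 28.8 kcal/mol below the minimum at the reactant end of the path, with C3-C2 at 1.78 Å (bond order 0.95). At 97% of that stretch the path is not yet at its end: the energy there lies 16.8 kcal/mol above the minimum at the product end of the path. The step has a reaction energy in electronic energy between the minima at the two ends of the path at B3LYP-D3(BJ)/def2-SVP in the gas phase that comes to -45.6 kcal/mol.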